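`C[C:2]1=[C:1](c2cccc(F)c2)[C@@H:3]2CC[C@H:8]1[C:4]2=[O:5]>>C[C:2]1=[CH:8]CC[CH:3]=[C:1]1c1cccc(F)c1.[C-:4]#[O+:5]`

`C[C:2]1=[C:1](C(F)(F)F)[C@H:3]2CC[C@@H:8]1[C:4]2=[O:5]>>C[C:2]1=[CH:8]CC[CH:3]=[C:1]1C(F)(F)F.[C-:4]#[O+:5]`

The two reactions shown share their class: either one, taken from left to right as drawn, is a cheletropic loss of carbon monoxide from a cyclic ketone to a diene.

One group separates the two drawings: the 3-fluorophenyl member has a 3-fluorophenyl ring on C1 where the trifluoromethyl member has a trifluoromethyl group. Everything else I read off applies to both reactions. The left-hand side is a single molecule, a bridged ketone: a six-membered ring spanned by a one-carbon carbonyl bridge. That bridge carbon is C4, double-bonded to O5 and tied to C3 and C8, which face each other across the ring. The ring's one double bond lies between C1 and C2, and C2 has a methyl group on it. The right-hand side is two separate molecules. One is carbon monoxide, made of C4 and O5. The other is the six-membered ring, now with two double bonds next to each other and the bridge gone. C3-C4 breaks and C8-C4 breaks. In the ring, C3-C1 rises to a double bond, C2-C8 rises to a double bond and C1-C2 drops to a single bond. C4-O5 rises to a triple bond. On both sides the changed group is attached to C1, so it sits directly on an atom whose bonds change. That atom is next to C3, one of the two carbons that part from C4.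

Reactants and products keep the structures optimised at B3LYP-D3(BJ)/def2-SVP, at whichever level their energy is computed; the reaction energies compared are electronic ones, for the gas phase; both reaction energies are defined alike: the difference between the separate, relaxed molecules of the two sides, with the left-hand side subtracted; reaction energies are ranked with their signs, the more negative being the lower, and not ranked at 1.0 kcal/mol or less apart.

At M06-2X/def2-TZVP, 8.1 kcal/mol is computed as the reaction energy of the 3-fluorophenyl member, 5.2 kcal/mol as that of the trifluoromethyl member; the difference comes to 2.9 kcal/mol, and the lower value belongs to the trifluoromethyl member.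

The 3-fluorophenyl member's reaction energy at ωB97M-V/def2-TZVP amounts to 10.1 kcal/mol, the trifluoromethyl member's to 7.9 kcal/mol: a difference of 2.2 kcal/mol, and the trifluoromethyl member lies lower.

Subtracting the 3-fluorophenyl member's reaction energy from the trifluoromethyl member's gives the energy of a formal exchange: the trifluoromethyl member's reaction forwards, the 3-fluorophenyl member's backwards.

The 3-fluorophenyl member's reaction energy shifts by +2.0 kcal/mol between M06-2X/def2-TZVP and ωB97M-V/def2-TZVP; the trifluoromethyl member's shifts by +2.7 kcal/mol; the difference reads -2.9 kcal/mol at M06-2X/def2-TZVP and -2.2 kcal/mol at ωB97M-V/def2-TZVP and so changes by 0.7 kcal/mol.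

From 264 reactions of this class 320 pairs were formed and counted: the median shift of a reaction energy is 1.8 kcal/mol in size, the median change of a difference 0.3 kcal/mol; eight in ten differences change by 0.5 kcal/mol or less; 173 pairs can be ranked at M06-2X/def2-TZVP, and at ωB97M-V/def2-TZVP the ranking is unchanged in 154, reversed in none and lost, as too close, in 19; that count includes this pair.

For a pair of the class that was not counted, carry the difference at M06-2X/def2-TZVP over unchanged; eight times out of ten the difference at ωB97M-V/def2-TZVP lies within 0.5 kcal/mol of that; the lower member stays the lower in 154 of 173 pairs that can be ranked; one reaction energy alone shifts by 1.8 kcal/mol in the median, at least double the 0.3 kcal/mol of a difference; what is measured is the change of level, not the error of either level.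

This pair: a change of 0.7 kcal/mol in the difference, outside the 0.5 kcal/mol that covers eight pairs in ten; at M06-2X/def2-TZVP as at ωB97M-V/def2-TZVP, the lower reaction energy belongs to the trifluoromethyl member.

How often such an estimate holds was counted on some computed cases of the class; for further cases it may hold less often.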